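How far along its path does the saddle point lie when this ring gives up carbon monoxide, and does this step go with its class?

Let us begin at the reactant end of the path, before any bond has started to change, and write out the step as drawn: `CC(=O)c1ccc([C:5]2=[C:4](Cl)[C:7](=O)[C:1](=[O:9])[N:3]2C)cc1>>CC(=O)c1ccc(/[C:5]([C:4](Cl)=[C:7]=O)=[N:3]\C)cc1.[C-:1]#[O+:9]`.

As drawn, from left to right, this step is a loss of carbon monoxide from a pyrrole-2,3-dione to an imidoylketene.

The left-hand side is one molecule, `CC(=O)c1ccc([C:5]2=[C:4](Cl)[C:7](=O)[C:1](=[O:9])[N:3]2C)cc1`, built around a five-membered ring. Walk round that ring atom by atom. N3 carries a methyl group and is bonded to C1 and to C5. C1 is a carbonyl carbon, doubly bonded to O9, and it links N3 to C7. C7 is another carbonyl carbon, with an oxygen of its own, and it links C1 to C4. C4 carries a chlorine atom and stands in a double bond to C5. C5 closes the ring back to N3, and it carries a phenyl ring with an acetyl group in the para position. The two carbonyl carbons are neighbours, then, and C1 stands between them and the nitrogen as the ring atom bonded to both N3 and C7.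

The right-hand side holds two molecules: the imidoylketene `C/N=C(/C(Cl)=C=O)c1ccc(C(C)=O)cc1` and carbon monoxide `[C-]#[O+]`.

Now take the bonds. Six of them change in this one step: two break, and four change their order. The two that break are N3-C1 and C1-C7, the pair that ties C1 into the ring. No new bond forms between atoms that were apart. C1 departs with O9 as carbon monoxide, and C1-O9 rises to a triple bond; as drawn, C1 then carries a formal negative charge and O9 a formal positive one.

What stays behind is an open chain. N3-C5 rises to a double bond, and N3 keeps its methyl group. C5 keeps the phenyl ring with its acetyl group. C4-C5 drops to a single bond. C7-C4 rises to a double bond. C4 still carries its chlorine atom, now with C5 on one side and C7 on the other, and C7 still carries its oxygen, at the ketene end of the chain.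

Counted from the minimum at the reactant end of the path, the energies are electronic, at B3LYP-D3(BJ)/def2-SVP in the gas phase; how far a bond has come is measured by the share made of its change in Wiberg bond order from end to end of the path. This step's barrier is 50.4 kcal/mol and its reaction energy +42.7 kcal/mol. The saddle point has N3-C1 at 2.16 Å (bond order 0.27) and C1-C7 at 2.30 Å (bond order 0.21). There the two breaking bonds have come 77% of their way on the mean; in its class, 182 steps computed alike, the median is 74% and eight of ten lie between 71% and 77%: this step lies at the upper edge of that span, within a point of its end. Cut in two at their median reaction energy, +37.8 kcal/mol, these steps part so: the less uphill half has its saddle points at a median of 73%, the other half at 75%: in this class the bonds have come less far at the saddle points of the less uphill steps; this step is of the more uphill half. Three classes computed alike, in the order of their median reaction energies, each with that median and with the median of how far the bonds have come at its saddle points: a diimide reduction of an alkyne, 70 steps: -89.3 kcal/mol, 15%; a 4 pi electrocyclic ring closure of a pentadienyl cation, 180 steps: -21.1 kcal/mol, 29%; this step's class, 182 steps: +37.8 kcal/mol, 74%. On a next step of this step's class allow for 3 points to either side of the class's median: eight of ten or more of its steps lie within that; less far the less uphill that next step is. B3LYP-D3(BJ)/def2-SVP puts this step's reaction energy too high: on the same geometries ωB97M-V/def2-TZVP gives +33.8 kcal/mol. At ωB97M-V/def2-TZVP the median reaction energy for this step's class would be about +29 kcal/mol in place of +37.8 kcal/mol.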